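`Brc1ccc([B:2](c2ccc(Br)cc2)[CH2:3][C:5]#[N:4])cc1`

Boron B2 carries two para-bromophenyl groups and the methylene carbon C3, and C3 is joined to the cyano group, in which C5 is triple-bonded to N4. The step is drawn as `Brc1ccc([B:2](c2ccc(Br)cc2)[CH2:3][C:5]#[N:4])cc1>>Brc1ccc([B:2](c2ccc(Br)cc2)[N:4]=[C:5]=[CH2:3])cc1`. The step drawn here, read from left to right, is a 1,3 shift of boron from carbon to nitrogen in alpha-boryl nitriles. In the drawn product, B2-N4 is a new bond and B2-C3 is lost; C5-N4 is drawn double where it was triple, and C3-C5 is drawn double where it was single.

The forecaster reasoned that the empty p orbital on boron would accept the lone pair of the incoming nitrogen while the old bond to C3 remained partly intact. It reasoned that the nitrile nitrogen would be a weak donor and that the cyano group would have to bend. The forecaster expected the new boron-nitrogen bond to gain pi donation from the nitrogen lone pair into the empty orbital on boron. It reasoned that a ketenimine would be less stable than a nitrile. The two effects should roughly cancel and leave the balance slightly in favour of the product.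

For what follows, unless something else is named, an energy here is an electronic energy at ωB97M-V/def2-TZVP on geometries from B3LYP-D3(BJ)/def2-SVP in the gas phase and a barrier is counted from the reactant at its lowest located minimum. The calculation finds a barrier of 26.9 kcal/mol above the reactant at its lowest located minimum, in electronic energy at ωB97M-V/def2-TZVP//B3LYP-D3(BJ)/def2-SVP in the gas phase. The blind forecast of 22.0 kcal/mol for the barrier in electronic energy above the reactant at its lowest located minimum at ωB97M-V/def2-TZVP//B3LYP-D3(BJ)/def2-SVP in the gas phase turned out 4.9 kcal/mol too low.

Zero-point energy is the vibrational energy that a molecule retains even in its lowest vibrational state. With this term included, the saddle point stands at a barrier of 25.6 kcal/mol above the reactant at its lowest located minimum, in electronic energy with zero-point energy at ωB97M-V/def2-TZVP//B3LYP-D3(BJ)/def2-SVP in the gas phase. Going from electronic energy to electronic energy with zero-point energy at B3LYP-D3(BJ)/def2-SVP in the gas phase lowers the barrier, counted from the reactant at its lowest located minimum, by 1.3 kcal/mol. The next kind of energy is enthalpy, with a barrier of 25.2 kcal/mol above the reactant at its lowest located minimum, in enthalpy at ωB97M-V/def2-TZVP//B3LYP-D3(BJ)/def2-SVP in the gas phase. Going from electronic energy to enthalpy at B3LYP-D3(BJ)/def2-SVP in the gas phase lowers the barrier, counted from the reactant at its lowest located minimum, by 1.7 kcal/mol. Free energy comes next and brings a barrier of 26.5 kcal/mol above the reactant at its lowest located minimum, in free energy (harmonic, 1 atm) at ωB97M-V/def2-TZVP//B3LYP-D3(BJ)/def2-SVP in the gas phase. Going from electronic energy to free energy (harmonic, 1 atm) at B3LYP-D3(BJ)/def2-SVP in the gas phase moves the barrier, counted from the reactant at its lowest located minimum, by 0.4 kcal/mol: the two values count as about the same. The treatment of the low modes gives a barrier of 26.1 kcal/mol above the reactant at its lowest located minimum, in free energy (low modes after Grimme, 1 atm) at ωB97M-V/def2-TZVP//B3LYP-D3(BJ)/def2-SVP in the gas phase. Going from electronic energy to free energy (low modes after Grimme, 1 atm) at B3LYP-D3(BJ)/def2-SVP in the gas phase moves the barrier, counted from the reactant at its lowest located minimum, by 0.8 kcal/mol: the two values count as about the same. The other standard state appears in a barrier of 26.5 kcal/mol above the reactant at its lowest located minimum, in free energy (harmonic, 1 M) at ωB97M-V/def2-TZVP//B3LYP-D3(BJ)/def2-SVP in the gas phase. With both choices made, the saddle point stands at a barrier of 26.1 kcal/mol above the reactant at its lowest located minimum, in free energy (low modes after Grimme, 1 M) at ωB97M-V/def2-TZVP//B3LYP-D3(BJ)/def2-SVP in the gas phase.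

Now the method changes while the geometries stay the same: the barrier in electronic energy above the reactant at its lowest located minimum in the gas phase, always with the saddle point and the minima on both sides as optimised at B3LYP-D3(BJ)/def2-SVP, comes to 28.4 kcal/mol at B3LYP-D3(BJ)/def2-SVP, 28.8 kcal/mol at B3LYP-D3(BJ)/6-31G(d), 24.5 kcal/mol at PBE0-D3(BJ)/def2-SVP, 28.8 kcal/mol at ωB97X-D/def2-TZVP and 26.9 kcal/mol at ωB97M-V/def2-TZVP. Taken one at a time, with B3LYP-D3(BJ)/def2-SVP as the reference, B3LYP-D3(BJ)/6-31G(d)//B3LYP-D3(BJ)/def2-SVP moves the barrier, counted from the reactant at its lowest located minimum, by no more than 0.4 kcal/mol, in electronic energy in the gas phase: the two values count as about the same. Next, with B3LYP-D3(BJ)/def2-SVP as the reference, PBE0-D3(BJ)/def2-SVP//B3LYP-D3(BJ)/def2-SVP gives a barrier, counted from the reactant at its lowest located minimum, that is 3.9 kcal/mol lower, in electronic energy in the gas phase. Finally, with B3LYP-D3(BJ)/def2-SVP as the reference, ωB97X-D/def2-TZVP//B3LYP-D3(BJ)/def2-SVP moves the barrier, counted from the reactant at its lowest located minimum, by no more than 0.4 kcal/mol, in electronic energy in the gas phase: the two values count as about the same.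

The step ends with a reaction energy that comes to -0.8 kcal/mol between the minima at the two ends of the path, in electronic energy at ωB97M-V/def2-TZVP//B3LYP-D3(BJ)/def2-SVP in the gas phase. The separate species give a reaction energy that comes to -0.8 kcal/mol between the reactant and the product, each at its lowest located minimum, in electronic energy at ωB97M-V/def2-TZVP//B3LYP-D3(BJ)/def2-SVP in the gas phase. The geometry's own level gives a reaction energy that comes to -7.5 kcal/mol between the minima at the two ends of the path, in electronic energy at B3LYP-D3(BJ)/def2-SVP in the gas phase. The blind forecast of -2.0 kcal/mol for the reaction energy in electronic energy between the reactant and the product, each at its lowest located minimum at ωB97M-V/def2-TZVP//B3LYP-D3(BJ)/def2-SVP in the gas phase turned out 1.2 kcal/mol too low, which counts as a hit.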